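The bonds to make and to break are read by their atom labels off the reaction as drawn: `C[N:5]=[CH2:7].[H]/N=[CH:9]\[CH3:4]>>C[NH:5][CH3:7].N=[C:9]=[CH2:4]`. In this step, as in every member of its class, a carbon-hydrogen bond forms, a hydrogen-nitrogen bond forms, two carbon-hydrogen bonds break, a carbon-carbon single bond becomes a double bond and a carbon-nitrogen double bond becomes a single bond; the members are steps that start from two molecules, all from a public data set and recomputed here. The class takes in which changing bonds share an atom and leaves out all else in a structure; in size the members go up to 9 non-hydrogen atoms. C7-H4 and N5-H9 are the bonds to make, C4-H4 and C9-H9 the bonds to break. One molecule, `[CH2:7]=[N:5]C`, is a small imine: N5 carries a methyl group and is double-bonded to C7, a methylene end. The other, `[H]/N=[CH:9]\[CH3:4]`, is the imine of acetaldehyde with a hydrogen on its nitrogen: C9 is double-bonded to that nitrogen and carries H9 and the methyl carbon C4, and H4 is one of the three hydrogens on C4. C7 takes H4 from C4, and N5 takes H9 from C9. C4-C9 rises to a double bond, and C7-N5 drops to a single bond. At the saddle point the reacting atoms form a ring of six atoms: C7, H4, C4, C9, H9 and N5. New in the products: `C[NH:5][CH3:7]`, dimethylamine, has the former H9 on N5 and H4 as a third hydrogen on C7; `[CH2:4]=[C:9]=N`, a ketenimine, has C9 with double bonds to C4 and to its nitrogen, and C4 as a methylene end. B3LYP-D3(BJ)/def2-SVP for energies, geometries and harmonic frequencies alike, ideal gases at 298.15 K and 1 atm each; in this class two molecules meet at the saddle point, and barriers count from the separated molecules. The Gibbs free energy of activation is the electronic barrier plus the changes in zero-point energy and thermal enthalpy, plus the entropy term, which is minus the temperature times the change in entropy. This step's barrier goes from 54.8 kcal/mol in electronic energy to 63.4 kcal/mol in free energy: by +8.6 kcal/mol. By itself the entropy term is +12.5 kcal/mol: two molecules that moved freely are one unit at the saddle point, and that motion is now vibration. 43 steps counted for the class: a median correction of +8.6 kcal/mol, four in five between +7.4 kcal/mol and +9.4 kcal/mol; this step's correction lies inside that range. Adding 8.6 kcal/mol to the electronic barrier of each of these steps gave the one in free energy to within 1.2 kcal/mol in at least four cases in five: the margin to keep. For this step the sum is 63.4 kcal/mol, the computed barrier 63.4 kcal/mol: a gap of 0.0 kcal/mol, inside the margin. B3LYP-D3(BJ)/def2-SVP puts this step's electronic barrier too low: on the same geometries ωB97M-V/def2-TZVP gives 66.2 kcal/mol.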